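In `CO[C:1]([O:9][C@H:5]([Si](C)(C)C)[CH:6]=[CH2:8])=[CH2:4]>>CO[C:1](=[O:9])[CH2:4][CH2:8]/[CH:6]=[CH:5]\[Si](C)(C)C`, C1 carries a methoxy group, is double-bonded to the methylene end C4 and is single-bonded to O9. On the other side of O9, C5 carries a trimethylsilyl group and is bonded to C6, which is double-bonded to the methylene end C8. As drawn, C4-C8 forms and O9-C5 breaks. C1-O9 rises to a double bond, C4-C1 drops to a single bond, C5-C6 rises to a double bond and C6-C8 drops to a single bond. The methoxy group stays on C1, now part of an ester group, and the silyl group stays on C5, now on a cis double bond.

The step drawn here, read from left to right, is a Claisen-type [3,3]-sigmatropic rearrangement of an allyl vinyl or allyl aryl ether, sulfide or amine.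

The forecaster reasoned that the methoxy group on C1 should donate electron density toward C4 and lower the barrier. The forecaster argued that the cis product alkene would force the large silyl group into a pseudo-axial place, and that this would raise the barrier. It reasoned that silicon should weaken the neighbouring carbon-oxygen bond, and that this should partly compensate. For the whole step, the forecaster reasoned that trading a carbon-carbon double bond and a weak allylic carbon-oxygen bond for a carbonyl double bond and a carbon-carbon single bond should be strongly downhill. The forecaster expected the methoxy group to add to that gain through a stable ester carbonyl. The forecaster expected the cis silyl-bearing double bond to temper the gain.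

For the numbers that follow, unless something else is named, an energy here is an electronic energy at ωB97M-V/def2-TZVP on geometries from B3LYP-D3(BJ)/def2-SVP in the gas phase and a barrier is counted from the reactant at its lowest located minimum. At the saddle point the reacting atoms form a ring of six atoms in a chair shape. The calculation gives this saddle point a barrier of 25.3 kcal/mol above the reactant at its lowest located minimum, in electronic energy at ωB97M-V/def2-TZVP//B3LYP-D3(BJ)/def2-SVP in the gas phase. The blind forecast of 24.0 kcal/mol for the barrier in electronic energy above the reactant at its lowest located minimum at ωB97M-V/def2-TZVP//B3LYP-D3(BJ)/def2-SVP in the gas phase came out 1.3 kcal/mol too low, which counts as a hit.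

The next question is what the level of theory does to that climb. With the saddle point and the minima on both sides kept as optimised at B3LYP-D3(BJ)/def2-SVP, the barrier in electronic energy above the reactant at its lowest located minimum in the gas phase comes to 19.4 kcal/mol at B3LYP-D3(BJ)/def2-SVP, 17.5 kcal/mol at B3LYP-D3(BJ)/6-31G(d), 25.6 kcal/mol at M06-2X/6-31G(d), 22.2 kcal/mol at PBE0-D3(BJ)/def2-TZVP and 25.3 kcal/mol at ωB97M-V/def2-TZVP. Taking the level of the geometries as the reference, in electronic energy in the gas phase, the change from B3LYP-D3(BJ)/def2-SVP to B3LYP-D3(BJ)/6-31G(d)//B3LYP-D3(BJ)/def2-SVP lowers the barrier, counted from the reactant at its lowest located minimum, by 1.9 kcal/mol. With the same reference, in electronic energy in the gas phase, the change from B3LYP-D3(BJ)/def2-SVP to M06-2X/6-31G(d)//B3LYP-D3(BJ)/def2-SVP raises the barrier, counted from the reactant at its lowest located minimum, by 6.2 kcal/mol. The third comparison has the same form: in electronic energy in the gas phase, the change from B3LYP-D3(BJ)/def2-SVP to PBE0-D3(BJ)/def2-TZVP//B3LYP-D3(BJ)/def2-SVP raises the barrier, counted from the reactant at its lowest located minimum, by 2.8 kcal/mol.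

Continuum treatments of the medium come last. For the first solvent, going from the gas phase to a conductor-like polarizable continuum model of acetonitrile at B3LYP-D3(BJ)/def2-SVP, in electronic energy, moves the barrier, counted from the reactant at its lowest located minimum, by 0.1 kcal/mol: the two values count as about the same, and going from the gas phase to the SMD (solvation model based on density) continuum model of acetonitrile at B3LYP-D3(BJ)/def2-SVP, in electronic energy, moves the barrier, counted from the reactant at its lowest located minimum, by 0.3 kcal/mol: the two values count as about the same. For the second solvent, going from the gas phase to a conductor-like polarizable continuum model of toluene at B3LYP-D3(BJ)/def2-SVP, in electronic energy, moves the barrier, counted from the reactant at its lowest located minimum, by 0.0 kcal/mol: the two values count as about the same, and going from the gas phase to the SMD (solvation model based on density) continuum model of toluene at B3LYP-D3(BJ)/def2-SVP, in electronic energy, moves the barrier, counted from the reactant at its lowest located minimum, by 0.0 kcal/mol: the two values count as about the same.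

There remains the place where the step leads. The step closes with a reaction energy of -38.5 kcal/mol between the minima at the two ends of the path, in electronic energy at ωB97M-V/def2-TZVP//B3LYP-D3(BJ)/def2-SVP in the gas phase. The level of the geometries gives a reaction energy of -38.6 kcal/mol between the minima at the two ends of the path, in electronic energy at B3LYP-D3(BJ)/def2-SVP in the gas phase. The same step shows a reaction energy of -39.4 kcal/mol between the reactant and the product, each at its lowest located minimum, in electronic energy at ωB97M-V/def2-TZVP//B3LYP-D3(BJ)/def2-SVP in the gas phase. The blind forecast of -22.0 kcal/mol for the reaction energy in electronic energy between the reactant and the product, each at its lowest located minimum at ωB97M-V/def2-TZVP//B3LYP-D3(BJ)/def2-SVP in the gas phase came out 17.4 kcal/mol too high.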